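`C[N+:5](C)(C)[N-:4][C:8](=[O:2])[CH2:6]c1ccccc1F`

I start from the drawing, the way I would with any new reagent. N5 carries three methyl groups and a formal plus charge. Right beside it stands N4 with a formal minus charge, and N4 is joined to the acyl carbon C8. C8 holds the carbonyl oxygen O2 and the methylene carbon C6. C6 carries the benzene ring, whose fluorine sits on the ring carbon next to the point of attachment. The step as drawn is `C[N+:5](C)(C)[N-:4][C:8](=[O:2])[CH2:6]c1ccccc1F>>C[N:5](C)C.Fc1ccccc1[CH2:6][N:4]=[C:8]=[O:2]`. The step drawn here, read from left to right, is a Curtius-type rearrangement of an N-acyl aminimide, the carbon group passing from the acyl carbon to nitrogen as the tertiary amine leaves.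

Comparing the two sides, one bond forms and two break: C6-N4 forms, while C6-C8 and N4-N5 break. C6 thus trades C8 for N4 as its partner. N5 leaves with its three methyl groups and is neutral on the right. The other product has C6 on N4, and C8 is doubly bonded to both N4 and O2. Both formal charges are gone on that side, and the ring and its fluorine are drawn alike on both sides. The drawing leaves open what a chemist planning this step wants to know: how high the climb is, where the top lies and in which sequence the three bonds move.

Two ground rules for the numbers come next. Here, the level is B3LYP-D3(BJ)/def2-SVP in the gas phase, the energies are given in electronic energy and a barrier is counted from the minimum at the reactant end of the path, unless something else is named. Also, the charges are IAO charges and the bond orders are of Wiberg's kind, in the IAO basis.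

The atoms to watch are C6, N4 and N5. At 3% of the stretch of the path in which the bonds change, the electronic energy at B3LYP-D3(BJ)/def2-SVP in the gas phase is 10.6 kcal/mol above the minimum at the reactant end of the path, with C6-N4 at 2.34 Å (bond order 0.03), C6-C8 at 1.58 Å (0.88), N4-N5 at 1.66 Å (0.82).

Where does the transition state lie? Early or late is judged here by the bond orders: on average the three forming and breaking bonds have come 51% of their way at the transition state (early under 40%, late over 60%), which makes it central; the place on the way, in per cent of the stretch, is a second measure. On the stretch itself, 42% of the stretch of the path in which the bonds change lies before the transition state.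

How high is the climb? The calculation gives a 31.2 kcal/mol barrier at B3LYP-D3(BJ)/def2-SVP in the gas phase, in electronic energy, above the minimum at the reactant end of the path. Next to it stands a 36.9 kcal/mol barrier at ωB97M-V/def2-TZVP//B3LYP-D3(BJ)/def2-SVP in the gas phase, in electronic energy, above the minimum at the reactant end of the path. The path runs in one stage.

Do the bonds change together or one after the other? Along the path N4-N5 changes before C6-N4.

Which of the three bonds has gone furthest at the transition state? N4-N5 is further along than C6-N4 at the transition state, and N4-N5 is further along than C6-C8 at the transition state.

Where on the stretch does each bond reach the middle of its change? N4-N5 reaches half of its change at 30% of the stretch of the path in which the bonds change, C6-C8 reaches half of its change at 41% of that stretch, and C6-N4 reaches half of its change at 58% of that stretch.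

Now look again at C6, N4 and N5, this time near the far side of the stretch. At 97% of the stretch of the path in which the bonds change, the electronic energy at B3LYP-D3(BJ)/def2-SVP in the gas phase is 4.7 kcal/mol below the minimum at the reactant end of the path, with C6-N4 at 1.51 Å (bond order 0.88), C6-C8 at 2.14 Å (0.05), N4-N5 at 2.79 Å (0.01).

The point at 97% of that stretch is not the path's end: its energy stands 21.6 kcal/mol above the minimum at the product end of the path. For the whole step, the calculation gives a -26.3 kcal/mol reaction energy at B3LYP-D3(BJ)/def2-SVP in the gas phase, in electronic energy, between the minima at the two ends of the path.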